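What has to happen to get from one side to the other in `C[C:1](=O)[C@@:7]1(C)[CH:5]=[CH:9][C:6](c2ccc(F)cc2)=[CH:4]1>>C[C:1](=O)[C@H:4]1[C:7](C)=[CH:5][CH:9]=[C:6]1c1ccc(F)cc1`, and how high is the barrier?

Start with the bonds that have to be made and broken: C1-C4 forms and C1-C7 breaks. Those are the only two bonds that appear or vanish as drawn. C1 is the carbonyl carbon of the acetyl group, so the whole acetyl group leaves C7 and ends up on C4, its neighbour in the ring.

Now take the ring slowly. It has five carbons, and going round it you meet C7, C5, C9, C6 and C4, and then C7 again. In the reactant, C7 bears the methyl group and the acetyl group, C6 bears the para-fluorophenyl group, and C4, C5 and C9 bear one hydrogen each. The drawn double bonds are C9-C5 and C4-C6, with C6-C9 as the single bond between them, so the reactant is a cyclopentadiene.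

Next, count neighbours. With the acetyl group on it, C4 has four neighbours: C1, C6, C7 and its hydrogen. So C4-C6 drops to a single bond. Without the acetyl group, C7 has three neighbours: its methyl carbon, C5 and C4. So C7-C5 rises to a double bond. That leaves C5 and C9 to sort out: C9-C5 drops to a single bond, and C6-C9 rises to a double bond.

Every hydrogen stays on its carbon, the methyl group stays on C7 and the para-fluorophenyl group stays on C6. The product is again a cyclopentadiene, with C7-C5 and C6-C9 as its double bonds. The stereocentre of the reactant is C7, and the stereocentre of the product is C4.

Energies are electronic, at B3LYP-D3(BJ)/def2-SVP; the barrier is counted from the minimum at the reactant end of the path; each number in a solvent rests on single points at the gas-phase geometries and is set against the gas phase; 0.5 kcal/mol or less counts as about the same. The calculation assigns this step a barrier of 21.4 kcal/mol in the gas phase. In acetonitrile the conductor-like model lowers the barrier by 0.5 kcal/mol and SMD lowers it by 0.7 kcal/mol: the first counts as about the same as in the gas phase. In toluene the conductor-like model lowers the barrier by 0.3 kcal/mol and SMD lowers it by 0.3 kcal/mol: both count as about the same as in the gas phase. In the conductor-like model the barrier comes out about the same in acetonitrile and in toluene: 0.2 kcal/mol apart. Charges are IAO charges. The labelled atoms are C1, the carbonyl carbon of the acetyl group, and the ring carbons C4, C5, C6, C7 and C9; at them C1-C4 forms, C1-C7 breaks, C7-C5 and C6-C9 rise to double bonds, and C4-C6 and C9-C5 drop to single bonds. The labelled atoms bear about as much charge, whatever its sign, at the transition state as at the reactant end of the path. Take 100 steps computed alike whose labelled atoms bear about as much charge, signs aside, at the transition state: acetonitrile in the conductor-like model lowers the barrier in 46 of them, leaves it about the same in 36 and raises it in 18; this step is among the 36 with about the same barrier; in SMD acetonitrile lowers this step's barrier.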